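Start with the bonds, everyone: in `N#CC[N:6]=[N+:5]=[N-:1].C[C:7](C1CCC1)=[CH2:8]>>C[C@@:7]1(C2CCC2)[N:6](CC#N)[N:5]=[N:1][CH2:8]1`, which ones have to be made, and which have to be broken? You need N6-C7 and N1-C8 as new bonds, so two bonds form. C7-C8 drops to a single bond, and N6-N5 drops to a single bond. Is any pair of atoms pulled apart altogether? In the drawing, none is.

Now look at who carries what. N6 bears a methylene group with the cyano group on it, N5 is the middle nitrogen with a formal positive charge, and N1 is the end nitrogen with a formal negative charge. On the other partner, C7 bears a methyl group and a cyclobutyl ring, while C8 is a methylene end. The step drawn here, read from left to right, is a 1,3-dipolar cycloaddition of an azide to an alkene.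

At the saddle point the reacting atoms form a ring of five atoms, and that structure, like the minima on both sides, was optimised at B3LYP-D3(BJ)/def2-SVP. Then M06-2X/6-311+G(d,p) and ωB97X-D/6-311+G(d,p) enter as single points on those optimised structures. So two questions are open for you. How high is the saddle point, and how much does that number differ from level to level?

Now to the energies: what follows is electronic energy at B3LYP-D3(BJ)/def2-SVP in the gas phase, with each barrier counted from the separated molecules, wherever nothing else is named. The climb from the two reactants to the saddle point comes out as a barrier of 10.6 kcal/mol above the separated molecules, in electronic energy at B3LYP-D3(BJ)/def2-SVP in the gas phase. Take the next level, and the calculation finds a barrier of 17.3 kcal/mol above the separated molecules, in electronic energy at M06-2X/6-311+G(d,p)//B3LYP-D3(BJ)/def2-SVP in the gas phase. The remaining level brings a barrier of 16.3 kcal/mol above the separated molecules, in electronic energy at ωB97X-D/6-311+G(d,p)//B3LYP-D3(BJ)/def2-SVP in the gas phase.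

What about the whole step, from the two reactants to the cyclic product? Here the starting point is a -31.5 kcal/mol reaction energy between the separate, relaxed molecules of the two sides, in electronic energy at B3LYP-D3(BJ)/def2-SVP in the gas phase. Next stands a -34.9 kcal/mol reaction energy between the separate, relaxed molecules of the two sides, in electronic energy at M06-2X/6-311+G(d,p)//B3LYP-D3(BJ)/def2-SVP in the gas phase. The list closes with a -35.4 kcal/mol reaction energy between the separate, relaxed molecules of the two sides, in electronic energy at ωB97X-D/6-311+G(d,p)//B3LYP-D3(BJ)/def2-SVP in the gas phase.

How far apart do the barriers stand? Keep the levels in the same order. With B3LYP-D3(BJ)/def2-SVP as the reference, M06-2X/6-311+G(d,p)//B3LYP-D3(BJ)/def2-SVP gives a barrier, counted from the separated molecules, that is 6.7 kcal/mol higher, in electronic energy in the gas phase. For the remaining level, with B3LYP-D3(BJ)/def2-SVP as the reference, ωB97X-D/6-311+G(d,p)//B3LYP-D3(BJ)/def2-SVP gives a barrier, counted from the separated molecules, that is 5.7 kcal/mol higher, in electronic energy in the gas phase.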